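`C[C:3](O[CH:6](N)[CH:5]=O)=[O:1]`

C6-C3 forms, C5-O1 forms, C6-C5 breaks, and C3-O1 drops to a single bond. All of this happens in one step: `C[C:3](O[CH:6](N)[CH:5]=O)=[O:1]>>C[C:3]1([O:1][CH:5]=O)O[CH:6]1N`. A carbon-carbon bond forms, a carbon-oxygen bond forms, a carbon-carbon bond breaks and a carbon-oxygen double bond becomes a single bond: this pattern the step shares with the other members of its class, steps that start from one molecule, all from two public data sets, all recomputed alike. The class takes in which changing bonds share an atom and leaves out all else in a structure; in size the members go up to 10 non-hydrogen atoms.

Reading the reactant for myself: it is an acetate ester. C3 is the carbonyl carbon, bearing the methyl group, the doubly bonded O1 and the ester oxygen that leads on to C6. C6 carries one hydrogen, an amino group, that ester oxygen and the aldehyde carbon C5. C5 has one hydrogen and a doubly bonded oxygen of its own, which carries no label. Worth keeping straight: as drawn, C3 and C6 are linked through one oxygen atom, and O1 and C5 have no bond between them.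

The formyl group leaves C6 for O1. The product is an oxirane: its new three-membered ring is made of C3, C6 and the old ester oxygen. C3 now bears the methyl group and the formate oxygen O1, and C6 bears the amino group and its hydrogen.

Electronic energies in the gas phase, barriers from the minimum at the reactant end of the path; both levels on geometries from B3LYP-D3(BJ)/def2-SVP. Between B3LYP/def2-SVP and B3LYP-D3(BJ)/def2-SVP this step's barrier moves by -0.4 kcal/mol: from 80.1 kcal/mol to 79.7 kcal/mol. For that change the class's median is -0.1 kcal/mol over 119 steps computed alike; eight of ten lie between -1.0 kcal/mol and +0.4 kcal/mol; this step lies inside that span. In the median the class hardly moves, by -0.1 kcal/mol: what matters is the allowance; for a next step computed alike expect the barrier at B3LYP-D3(BJ)/def2-SVP within 0.9 kcal/mol of its barrier at B3LYP/def2-SVP plus the class's median: it held in eight of ten or more of these steps. This step itself: 80.1 kcal/mol at B3LYP/def2-SVP against 79.7 kcal/mol at B3LYP-D3(BJ)/def2-SVP, 0.4 kcal/mol apart; with the median added 80.0 kcal/mol, 0.3 kcal/mol apart: within the allowance. This step is one of the 119 steps counted.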